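On seeing `C1C(N([c:3]2[cH:7][cH:4]c3OC(F)(F)Oc3c2)Cc2ccc(O)cc2)C=NN=1.[CH3:1]>>C(c1ccc(cc1)O)N(C1C=NN=C1)[C:3]1[C@H:7]([CH:4]=C2OC(OC2=C1)(F)F)[CH3:1]`, one thought comes first. The forecaster pictured a methyl radical attacking the ring carbon C7 beside C3. It reasoned that the attack would cost the ring its aromatic stabilization and leave an unpaired electron spread over the remaining ring atoms. It expected a large share of the spin on C3, the carbon bearing the nitrogen.

As drawn, the step is an addition of a small carbon radical to a carbon of a six-membered aromatic ring.

Which bonds change as drawn? C7-C1 forms, and C7 carries its hydrogen and the new methyl group in the product. C3-C7 and C7-C4 each drop to a single bond.

How high should the barrier be? The forecaster reasoned that the nitrogen lone pair would stabilize the developing radical. It expected little polar assistance, since a mildly nucleophilic methyl radical should gain little from an amino ring. The forecaster judged the net effect of the fused ring's fluorines and oxygens to be small. The tertiary amine should cost so small a radical only a minor penalty at C7. It expected spin stabilization and weak dispersion attraction to put the barrier somewhat below that of plain benzene.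

How close should C1 come to C7 at the saddle? The forecaster reasoned that the new carbon-carbon bond should outweigh the cost to the ring. It concluded that the transition state should come early, with C1 well separated from C7.

Now the energies. The measure is gas-phase electronic energy, from the separated molecules. Both geometries and energies come from a neural network potential, OrbMol v2.

What is the barrier? The calculation returns a barrier of 8.9 kcal/mol. The blind guess of 8.0 kcal/mol for the barrier came out 0.9 kcal/mol too low. One starting conformer underlies the barrier.

And the two sides of the step? Across the step stands a reaction energy that comes to -17.4 kcal/mol between the isolated, relaxed molecules of the two sides.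

What happens in the ring? The reactant side shows a C3-C7 separation of 1.40 Å at the reactant end of the path and C7-C4 measuring 1.39 Å at the reactant end of the path. The saddle point has C3-C7 measuring 1.43 Å at the saddle and C7-C4 measuring 1.42 Å at the transition state. The product has C3-C7 at 1.52 Å at the path's end and C7-C4 measuring 1.52 Å at the path's product end.

What remains is the new bond. The product holds C7-C1 measuring 1.55 Å at the product end of the path. The saddle point shows C7-C1 measuring 2.20 Å in the transition structure. The forecast of 2.28 Å for C7-C1 turned out 0.08 Å too long. The potential was trained to match ωB97M-V/def2-TZVPD. A shift fitted to DFT on like steps raised the energy of the separated reactants by four tenths of a kcal/mol.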